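What has to happen to the bonds in `Cc1ccc([C:8]2=[CH:6][CH2:4][S:1](=O)(=O)[CH2:3]2)cc1>>Cc1ccc([C:8]([CH:6]=[CH2:4])=[CH2:3])cc1.O=[S:1]=O`?

Two bonds have to break, C4-S1 and C3-S1; C4-C6 rises to a double bond, C8-C3 rises to a double bond, and C6-C8 drops to a single bond. As drawn, from left to right, this step is a cheletropic loss of sulfur dioxide from a 3-sulfolene to a diene.

The reactant `Cc1ccc([C:8]2=[CH:6][CH2:4][S:1](=O)(=O)[CH2:3]2)cc1` is a five-membered ring of S1, C4, C6, C8 and C3. S1 is a sulfone sulfur: it carries two doubly bonded oxygens and is joined to the two ring methylene carbons, C4 and C3. The ring double bond joins C6 and C8. C6 bears a hydrogen, and C8 bears a para-tolyl group. One product, `[CH2:4]=[CH:6][C:8](=[CH2:3])c1ccc(C)cc1`, is an open-chain diene with its carbons in the order C4, C6, C8, C3: C4 and C3 are its two methylene ends, and the para-tolyl group stands on the inner carbon C8. The other product, `O=[S:1]=O`, is sulfur dioxide, made up of S1 and its two oxygens.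

The barriers told here are electronic energies, all at B3LYP-D3(BJ)/def2-SVP; nothing was optimised in a solvent model: the gas-phase geometries are kept, and the energy in such a model is computed on them as they are; barriers are heights above the reactant at its lowest located minimum. The barrier of this step is 20.1 kcal/mol in the gas phase, 20.8 kcal/mol in a conductor-like polarizable continuum model of toluene, and the shift is +0.7 kcal/mol. Among the steps counted for the class, 494 in all, the shift of the barrier has +0.7 kcal/mol as its median and +0.1 kcal/mol to +1.2 kcal/mol as the span of eight in ten; this step is one of the counted; it lies within that span. When a further step of the class is taken up, the estimate of the barrier in the conductor-like model of toluene is the value in the gas phase plus 0.7 kcal/mol, the margin being 0.6 kcal/mol, the farthest that the span runs from its median; that margin is on the change of medium alone; with 0.6 kcal/mol of margin on 0.7 kcal/mol, eight cases of ten share the sign of the shift, while its size runs from +0.1 kcal/mol to +1.2 kcal/mol. For the step at hand, 20.1 kcal/mol plus 0.7 kcal/mol gives 20.8 kcal/mol, the very value computed in the conductor-like model of toluene, to the tenth; the barrier in the gas phase, left as it is, lies 0.7 kcal/mol from the value computed in the conductor-like model of toluene. On the same geometries the more reliable ωB97M-V/def2-TZVP gives this step a gas-phase barrier of 33.8 kcal/mol.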